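`C=CC[N+:4](=[CH2:2])[O-:1].C[C:7]#[C:9]Br>>C=CC[N:4]1[CH2:2][C:7](C)=[C:9](Br)[O:1]1`

`CC[N+:4](=[CH2:2])[O-:1].C[C:7]#[C:9]Br>>CC[N:4]1[CH2:2][C:7](C)=[C:9](Br)[O:1]1`

Taken from left to right as drawn, the one reaction is a 1,3-dipolar cycloaddition of a nitrone to an alkyne and so is the other.

One group is swapped between the two drawings: the allyl member has an allyl group on N4, and the ethyl member has an ethyl group there. On the left-hand side of each reaction stand two separate molecules. One is the nitrone, with N4 double-bonded to the methylene carbon C2, a positive charge on N4 and a negative charge on O1. The other is the alkyne, with a triple bond between C7 and C9, a methyl group on C7 and a bromine on C9. On the right-hand side stands one molecule, a five-membered ring of O1, N4, C2, C7 and C9, with no formal charges. Two bonds are new in it: C2-C7 and O1-C9. C2-N4 drops to a single bond, and C7-C9, triple on the left, is a double bond on the right. The varied group sits on N4 on both sides. On the left, N4 is an atom whose bonds change, and its neighbours C2 and O1 each take up a new bond. On the right, N4 is a ring atom and the group hangs off the ring there, joined through its methylene carbon.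

Reaction energies are ranked with their signs, the more negative being the lower, and not ranked at 1.0 kcal/mol or less apart; the four reaction energies are electronic energies, computed at B3LYP-D3(BJ)/def2-SVP; structures are not part of the comparison: reactants and products are the gas-phase ones in both media; one definition serves both members: right-hand side less left-hand side, taken between the separate, relaxed molecules of the two sides. In the gas phase, -53.0 kcal/mol is computed as the reaction energy of the allyl member, -51.7 kcal/mol as that of the ethyl member: the allyl member is lower in reaction energy by 1.3 kcal/mol. In a conductor-like polarizable continuum model of toluene the reaction energy of the allyl member is -50.6 kcal/mol and that of the ethyl member -49.3 kcal/mol; the difference comes to 1.3 kcal/mol, and the lower value belongs to the allyl member. Run the ethyl member's reaction forwards and the allyl member's backwards, on paper: the energy of that exchange is the ethyl member's reaction energy less the allyl member's. The shifts from the gas phase to the conductor-like model of toluene are +2.4 kcal/mol (the allyl member) and +2.4 kcal/mol (the ethyl member); the difference is +1.3 kcal/mol both times: unchanged to the tenth. For 301 pairs from 307 reactions of the class, one reaction energy shifts by 2.9 kcal/mol and a pair's difference by 0.2 kcal/mol (median sizes); in eight pairs out of ten the difference changes by 0.5 kcal/mol at most; 193 pairs can be ranked in the gas phase, and in the conductor-like model of toluene the ranking is unchanged in 183, reversed in none and lost, as too close, in 10; that count includes this pair. Looking ahead to the next pair of this class, no correction is applied: the difference in the gas phase is taken over in the conductor-like model of toluene, and eight times out of ten that misses by 0.5 kcal/mol or less; the lower member stays the lower in 183 of 193 pairs that can be ranked; one reaction energy alone shifts by 2.9 kcal/mol in the median, at least double the 0.2 kcal/mol of a difference; whether the continuum model is right in itself, these counts do not say. In this pair the difference is the same to the tenth at both settings, within the rule's 0.5 kcal/mol; in the gas phase as in the conductor-like model of toluene, the lower reaction energy belongs to the allyl member.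

How often such an estimate holds was counted on some computed cases of the class; for further cases it may hold less often.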